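Let us begin with what the forecaster had in front of it: two structures, the bonds that change, the level, the medium and what was asked. It saw no energy, no length and no charge from any calculation. We draw what it saw and keep the numbers off the board for a while.

The reaction as drawn is `[H]/[N:7]=[CH:6]/C.C=[N:5][C:3](=C)C>>C=[N:5][NH:7][CH:6](C)[C:3](=C)C`. Partner A is `C=[N:5][C:3](=C)C`, which bears C3 and N5, and partner B is `[H]/[N:7]=[CH:6]/C`, which bears C6 and N7.

Read the drawing slowly. In partner A, C3 carries a methyl and a methylene end, and N5 sits between C3 and a second methylene carbon, to which it is double-bonded. In partner B, N7 carries one hydrogen and is double-bonded to C6, which carries a methyl and a hydrogen. On the product side C3 is bonded to C6, N5 is bonded to N7, and C3 and N5 have parted. Two bonds form, C3-C6 and N5-N7. One breaks, C3-N5, and C6-N7 drops to a single bond. The two methylene double bonds are carried through as drawn, and the hydrogen on N7 stays on N7. The reacting atoms C3, N5, N7 and C6 form a ring of four atoms at the transition state.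

From this much the forecaster reasoned toward a barrier. It reasoned that a four-centre exchange of this type is orbitally unfavourable, with none of the six-electron looping that would help. The forecaster pictured N5 passing through a nearly linear state on loosening its bond to C3, and it thought that state would cost energy. It expected little help from the methyl on C6. The forecaster inferred a single figure for the barrier from these costs.

For the geometry, the forecaster expected the breaking of C3-N5 to be well advanced at the transition state. It guessed a length for that bond and a length for the forming N5-N7. It concluded that the transition state should be central.

Now we open the calculation and take the same questions in turn. The structure we want has a single imaginary frequency of 407i cm-1. Look at how the atoms move in that mode. Of the stretching of the three forming and breaking bonds in the imaginary mode, C3-C6 makes up 95%, and of the stretching of the three forming and breaking bonds in the imaginary mode, N5-N7 makes up 0%.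

Take C3-N5. In the calculation we have C3-N5 at 1.40 Å at the reactant end of the path and C3-N5 at 1.53 Å at the transition state. The forecast of 2.05 Å for C3-N5 was 0.52 Å too long.

On to N5-N7, where the optimised structure has N5-N7 at 1.46 Å. The forecast of 1.75 Å for N5-N7 was 0.29 Å too long. The path ends for this bond with N5-N7 at 1.34 Å at the product end of the path. For C3-C6 we find C3-C6 at 2.00 Å at the transition state and C3-C6 at 1.53 Å at the product end of the path.

We leave lengths now and turn to the bonding itself. The bond orders are of Wiberg's kind, in the IAO basis and the charges are IAO charges, at B3LYP-D3(BJ)/def2-SVP. The computed structure carries a bond order of 0.94 for N5-N7 at the transition state, a bond order of 0.44 for C3-C6 and a bond order of 0.83 for C3-N5. The link inside partner B, C6-N7, shows a bond order of 1.04 for C6-N7.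

How far has each bond come? N5-N7 has made 80% of its change in bond order, and C3-C6 has made 45% of its change in bond order. The third of the set joins C3 to N5. C3-N5 has made 24% of its change in bond order. On average the three forming and breaking bonds stand at 49% of their change in bond order, with a synchronicity of 0.69 at the transition state. The blind forecast that the transition state would be central holds: this is a central transition state.

What of the sequence along the path? Along the path N5-N7 changes before C3-C6, and along the path N5-N7 changes before C3-N5. The path has a single stage.

Next come the charges, each beside its own starting value. On the nitrogen of partner A we begin from N5 with a charge of -0.24 e at the reactant end of the path and arrive at N5 with a charge of 0.03 e at the transition state. On the other nitrogen we have N7 with a charge of -0.43 e at the reactant end of the path and then N7 with a charge of -0.30 e at the transition state. Over the whole partners the count is a net charge of 0.00 e on partner A at the transition state and a net charge of 0.00 e on partner B at the transition state.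

We come to energy. What follows is electronic energy at M06-2X/def2-TZVP on geometries from B3LYP-D3(BJ)/def2-SVP in the gas phase wherever nothing else is named, with each barrier counted from the separated molecules. To open the account, the electronic distortion energy of partner A at B3LYP-D3(BJ)/def2-SVP in the gas phase, 28.8 kcal/mol, is larger than that of partner B, 23.7 kcal/mol. The calculation then gives an electronic interaction energy of 15.1 kcal/mol between the two distorted partners at the transition state at B3LYP-D3(BJ)/def2-SVP in the gas phase.

For the orbitals, partner A shows the HOMO of partner A at -6.4 eV at B3LYP-D3(BJ)/def2-SVP and the LUMO of partner A at -0.9 eV at B3LYP-D3(BJ)/def2-SVP. Partner B shows the HOMO of partner B at -7.1 eV at B3LYP-D3(BJ)/def2-SVP and the LUMO of partner B at 0.0 eV at B3LYP-D3(BJ)/def2-SVP. Across the pair, the gap from the HOMO of partner A to the LUMO of partner B at B3LYP-D3(BJ)/def2-SVP, 6.4 eV, and the gap from the HOMO of partner B to the LUMO of partner A at B3LYP-D3(BJ)/def2-SVP, 6.2 eV, are about the same.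

Two figures for the climb go on the board. One is a barrier in electronic energy above the separated molecules at B3LYP-D3(BJ)/def2-SVP in the gas phase that comes to 67.7 kcal/mol. The other, the one we keep, is a barrier in electronic energy above the separated molecules at M06-2X/def2-TZVP//B3LYP-D3(BJ)/def2-SVP in the gas phase that comes to 72.6 kcal/mol. The blind forecast of 48.0 kcal/mol for the barrier in electronic energy above the separated molecules at M06-2X/def2-TZVP//B3LYP-D3(BJ)/def2-SVP in the gas phase was 24.6 kcal/mol too low.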